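`[CH2:8]=[NH+:9][CH2-:7].C[C:6](C)=[CH:2]C1OCCO1`

What does the group on C2 of the alkene do to the barrier when the azomethine ylide `C=[NH+][CH2-]` adds across it, with 1,3-dioxolan-2-yl in one member and dimethylcarbamoyl in the other?

The 1,3-dioxolan-2-yl member is drawn as `[CH2:8]=[NH+:9][CH2-:7].C[C:6](C)=[CH:2]C1OCCO1>>C[C:6]1(C)[CH2:8][NH:9][CH2:7][C@@H:2]1C1OCCO1`, and the dimethylcarbamoyl member as `[CH2:8]=[NH+:9][CH2-:7].CN(C)C(=O)[CH:2]=[C:6](C)C>>CN(C)C(=O)[C@H:2]1[CH2:7][NH:9][CH2:8][C:6]1(C)C`. In both, the alkene carbon C6 carries two methyl groups, and the alkene carbon C2 carries one hydrogen and the varied group. The 1,3-dioxolan-2-yl group joins C2 through its acetal carbon, a saturated carbon between two oxygens, whereas the dimethylcarbamoyl group joins C2 through its carbonyl carbon. Two bonds form, C8-C6 and C7-C2, and they close a ring of five atoms that holds N9. The varied group stands directly on an atom that gains a bond.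

The forecaster reasoned that the ylide would be the nucleophilic partner and that the barrier would depend mainly on how electron-poor the alkene would be. It reasoned that the 1,3-dioxolan-2-yl group could not conjugate with the double bond and would leave the alkene almost unactivated. The forecaster expected the dimethylcarbamoyl group to conjugate with the double bond and lower the alkene's empty orbital, which would give this member the lower barrier. It thought that the two methyl groups on C6 might twist the amide and blunt part of that advantage.

The setting, unless another is named: electronic energy, ωB97M-V/def2-TZVP//B3LYP-D3(BJ)/def2-SVP, the gas phase, with a barrier measured from the separated molecules. The blind forecast that the dimethylcarbamoyl member would have the lower barrier holds: the barrier in electronic energy above the separated molecules at ωB97M-V/def2-TZVP//B3LYP-D3(BJ)/def2-SVP in the gas phase for the dimethylcarbamoyl member, -5.2 kcal/mol, is lower than that for the 1,3-dioxolan-2-yl member, 0.2 kcal/mol. As for the size of the difference, the blind forecast of 4.0 kcal/mol for the gap by which the dimethylcarbamoyl member would lie below the other, both barriers taken in electronic energy above the separated molecules at ωB97M-V/def2-TZVP//B3LYP-D3(BJ)/def2-SVP in the gas phase, came out 1.4 kcal/mol too small, which counts as a hit. In the calculation, the barrier in electronic energy above the separated molecules at ωB97M-V/def2-TZVP//B3LYP-D3(BJ)/def2-SVP in the gas phase of the 1,3-dioxolan-2-yl member lies 5.4 kcal/mol above that of the dimethylcarbamoyl member.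

The forming bond that ends on the carbon with the varied group is C7-C2. At that bond, C7-C2 at the transition state of the 1,3-dioxolan-2-yl member, 2.48 Å, is shorter than that bond at the transition state of the dimethylcarbamoyl member, 2.70 Å. At the alkene carbon with the two methyl groups, C8-C6 at the transition state of the 1,3-dioxolan-2-yl member, 2.53 Å, is longer than that bond at the transition state of the dimethylcarbamoyl member, 2.39 Å. Inside the 1,3-dioxolan-2-yl member, C7-C2 at the transition state of the 1,3-dioxolan-2-yl member, 2.48 Å, is shorter than C8-C6, 2.53 Å. Inside the dimethylcarbamoyl member, C7-C2 at the transition state of the dimethylcarbamoyl member, 2.70 Å, is longer than C8-C6, 2.39 Å.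

The charges are IAO charges and the bond orders are of Wiberg's kind, in the IAO basis, at B3LYP-D3(BJ)/def2-SVP. C8-C6 and C7-C2 are about equally far along at the transition state of the 1,3-dioxolan-2-yl member. Along the path, the transition state is early in both members.

At the alkene carbons, the charge on C2 at the transition state of the dimethylcarbamoyl member, -0.27 e, is more negative than that at the transition state of the 1,3-dioxolan-2-yl member, -0.21 e, and the charge on C6 at the transition state of the 1,3-dioxolan-2-yl member, 0.01 e, is more negative than that at the transition state of the dimethylcarbamoyl member, 0.06 e. At the ylide carbons, the charge on C8 at the transition state of the 1,3-dioxolan-2-yl member, -0.31 e, is more negative than that at the transition state of the dimethylcarbamoyl member, -0.28 e, while the charge on C7 at the transition state of the dimethylcarbamoyl member, -0.28 e, and that at the transition state of the 1,3-dioxolan-2-yl member, -0.27 e, are about the same.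

Where the step ends, with the ring closed, the reaction energy in electronic energy between the separate, relaxed molecules of the two sides at ωB97M-V/def2-TZVP//B3LYP-D3(BJ)/def2-SVP in the gas phase for the 1,3-dioxolan-2-yl member, -73.3 kcal/mol, is lower than that for the dimethylcarbamoyl member, -72.0 kcal/mol. Taken at the level of the geometries, the barrier in electronic energy above the separated molecules at B3LYP-D3(BJ)/def2-SVP in the gas phase for the dimethylcarbamoyl member, -9.0 kcal/mol, is lower than that for the 1,3-dioxolan-2-yl member, -4.1 kcal/mol.

Does the barrier go along with the C8-C6 distance at the transition state?

In this pair the lower barrier in electronic energy above the separated molecules at ωB97M-V/def2-TZVP//B3LYP-D3(BJ)/def2-SVP in the gas phase goes with the shorter C8-C6 distance at the transition state.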